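One group separates these two reactions. The alkyne `CCOC(=O)C[C:9]#[CH:4]` bears an ethoxycarbonyl group on the methylene attached to C9, and the alkyne `CC(=O)OCC[C:9]#[CH:4]` bears an acetoxymethyl group on that methylene. The diazo partner, `COC(=O)[C:2](C)=[N+:3]=[N-:6]`, stays the same throughout, as do the hydrogen on C4 and the methyl and ester groups on C2. The ethoxycarbonyl reaction as drawn is `COC(=O)[C:2](C)=[N+:3]=[N-:6].CCOC(=O)C[C:9]#[CH:4]>>CCOC(=O)C[C:9]1=[CH:4][N:6]=[N:3][C@:2]1(C)C(=O)OC`. Two bonds form, C2-C9 and N6-C4, and a five-membered ring closes. C2-N3 drops to a single bond, and C4-C9 goes from a triple to a double bond.

The varied group therefore stands on no reacting atom: one methylene lies between it and C9, the alkyne carbon that gains the bond to C2. A careful reader wants three things settled before accepting any story about this group. Does a change at that remove reach the barrier? Does it reach C2-C9, the new bond at C9? Does it reach N6-C4, at the other end of the alkyne?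

The terms come before the answer: the level is ωB97M-V/def2-TZVP//B3LYP-D3(BJ)/def2-SVP in the gas phase, the energies are given in electronic energy and a barrier is counted from the separated molecules, unless something else is named. On the barrier itself, going from the acetoxymethyl member to the ethoxycarbonyl member lowers the barrier in electronic energy above the separated molecules at ωB97M-V/def2-TZVP//B3LYP-D3(BJ)/def2-SVP in the gas phase by 2.9 kcal/mol, from 17.5 kcal/mol to 14.6 kcal/mol.

A gap in one number leaves the structures still to be examined. In each member the reacting atoms form a ring of five atoms at the transition state, and each is s-trans at the carbonyl group on C2. For the bonds and atoms in that ring, the bond orders are of Wiberg's kind, in the IAO basis and the charges are IAO charges, at B3LYP-D3(BJ)/def2-SVP. What has to be known now is how long C2-C9 is in each member, then how long N6-C4 is, and what charge sits on the atoms at their ends. The two members are about the same in the C2-C9 distance, the N6-C4 distance, the charge on C2, the charge on N6, the charge on C9 and the charge on C4, all at the transition state.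

Has one new bond come further than the other within a member? At the transition state of the ethoxycarbonyl member, C2-C9 and N6-C4 are about equally far along, and N6-C4 and C2-C9 are about equally far along at the transition state of the acetoxymethyl member.

Where on the path do the two saddle points stand? In the calculation, the transition state is early in both members.

That leaves the far end of the step, with the ring closed. What separates the two products from their starting molecules? The reaction energy in electronic energy between the separate, relaxed molecules of the two sides at ωB97M-V/def2-TZVP//B3LYP-D3(BJ)/def2-SVP in the gas phase for the acetoxymethyl member, -51.5 kcal/mol, is higher than that for the ethoxycarbonyl member, -52.6 kcal/mol.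

One question remains for a sceptic: how far does the effect hang on the method? The barrier in electronic energy above the separated molecules at B3LYP-D3(BJ)/def2-SVP in the gas phase for the acetoxymethyl member, 12.0 kcal/mol, is higher than that for the ethoxycarbonyl member, 9.0 kcal/mol.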